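The case is read most easily from the drawn reaction, `[CH2:6]=[NH+:5][CH2-:8].C[C:9]#[C:4]c1ccccc1Cl>>C[C:9]1=[C:4](c2ccccc2Cl)[CH2:8][NH:5][CH2:6]1`. The alkyne `C[C:9]#[C:4]c1ccccc1Cl` carries a methyl group on C9 and a 2-chlorophenyl ring on C4, and the partner `[CH2:6]=[NH+:5][CH2-:8]` offers two carbon ends, C6 and C8, on either side of N5. Two bonds form, C6-C9 and C8-C4, and a ring of five atoms closes. C6-N5 drops to a single bond. The other member starts from `C[C:9]#[C:4]c1c(F)c(F)c(F)c(F)c1F`, with a pentafluorophenyl ring on C4 and the same atoms elsewhere. The one change thus stands directly on an atom that gains a bond.

The forecaster reasoned that the three-atom partner would act as a strongly nucleophilic dipole. It argued that the barrier would depend chiefly on the height of the empty orbital of the alkyne. The 2-chlorophenyl ring was thought to withdraw only mildly. Five fluorines should pull density from the ring and from the alkyne behind it, and that should lower the acceptor orbital. The forecaster judged that the ortho fluorines would do nothing at the forming bond to counteract this electronic effect. The forecaster expected the pentafluorophenyl member to have the lower barrier, and it guessed at the size of the gap as well.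

Energies are given in electronic energy at ωB97M-V/def2-TZVP//B3LYP-D3(BJ)/def2-SVP in the gas phase and a barrier is counted from the complex of the two partners, unless something else is named. For the two barriers, the blind forecast that the pentafluorophenyl member would have the lower barrier holds: the barrier in electronic energy above the complex of the two partners at ωB97M-V/def2-TZVP//B3LYP-D3(BJ)/def2-SVP in the gas phase for the 2-chlorophenyl member, 8.2 kcal/mol, is higher than that for the pentafluorophenyl member, 4.3 kcal/mol. The blind forecast of 3.0 kcal/mol for the gap by which the pentafluorophenyl member would lie below the other, both barriers taken in electronic energy above the complex of the two partners at ωB97M-V/def2-TZVP//B3LYP-D3(BJ)/def2-SVP in the gas phase, came out 0.9 kcal/mol too small, which counts as a hit. In the calculation, the barrier in electronic energy above the complex of the two partners at ωB97M-V/def2-TZVP//B3LYP-D3(BJ)/def2-SVP in the gas phase of the 2-chlorophenyl member lies 3.9 kcal/mol above that of the pentafluorophenyl member.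

By bond order is meant the Wiberg bond order in the IAO basis, at B3LYP-D3(BJ)/def2-SVP. C4 carries the changed ring, and the bond to ask about next is C8-C4. C8-C4 at the transition state of the 2-chlorophenyl member, 2.60 Å, is shorter than that bond at the transition state of the pentafluorophenyl member, 2.64 Å. C6-C9 forms at C9, the carbon bearing the methyl group. Within the 2-chlorophenyl member, C6-C9 at the transition state of the 2-chlorophenyl member, 2.41 Å, is shorter than C8-C4, 2.60 Å. The pentafluorophenyl member has the same kind of contrast: C8-C4 at the transition state of the pentafluorophenyl member, 2.64 Å, is longer than C6-C9, 2.42 Å. The two members are about the same in the C6-C9 distance, the share of its change in bond order that C6-C9 has made and the share of its change in bond order that C8-C4 has made, all at the transition state. As for the place of the saddle point on the path, the transition state is early in both members.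

In each product, C9 and C4 are joined by a double bond and N5 carries a hydrogen. For the two ends of the path, the reaction energy in electronic energy between the minima at the two ends of the path at ωB97M-V/def2-TZVP//B3LYP-D3(BJ)/def2-SVP in the gas phase for the 2-chlorophenyl member, -78.3 kcal/mol, is higher than that for the pentafluorophenyl member, -83.1 kcal/mol. The 2-chlorophenyl member also has a 7.8 kcal/mol barrier in electronic energy above the complex of the two partners at B3LYP-D3(BJ)/def2-SVP in the gas phase for the 2-chlorophenyl member. The pentafluorophenyl member comes to a 3.1 kcal/mol barrier in electronic energy above the complex of the two partners at B3LYP-D3(BJ)/def2-SVP in the gas phase for the pentafluorophenyl member.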